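`CC(C)[C:3](=[O:7])[CH:1]=[C:2]=[O:6].C[C:5]#[CH:4]>>CC(C)[c:3]1[o:7][c:5](C)[cH:4][c:2](=[O:6])[cH:1]1`

`CC(C)[C:3](=[O:7])[CH:1]=[C:2]=[O:6].CO[C:5]#[CH:4]>>CO[c:5]1[o:7][c:3](C(C)C)[cH:1][c:2](=[O:6])[cH:4]1`

Taken from left to right as drawn, each of the two reactions is a [4+2] cycloaddition of an alpha-oxoketene with an alkyne to a 4H-pyran-4-one.

The single change between the two structures is the group on C5: the methyl member has a methyl group there, the methoxy member a methoxy group, bonded to C5 through its oxygen. The left-hand side of each reaction holds two separate molecules. One is the oxoketene, in which C3 carries a double bond to O7 and a single bond to C1, while C2 is doubly bonded to both C1 and O6. The other is the alkyne, with a triple bond between C5 and C4, and C4 carries a hydrogen. The right-hand side of each reaction holds one molecule, with a six-membered ring of O7, C5, C4, C2, C1 and C3; O6 stands outside the ring on C2. Two bonds are new on the right-hand side: O7-C5 forms and C2-C4 forms, and these close the ring. No bond is gone outright. O7-C3 drops to a single bond, C1-C2 drops to a single bond, and C3-C1 rises to a double bond. C5-C4 is triple on the left-hand side and double on the right-hand side. On each side the changed group stands directly on C5, itself an atom whose bonds change.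

Reactants and products keep the structures optimised at B3LYP-D3(BJ)/def2-SVP, at whichever level their energy is computed; neither the kind of energy nor the medium changes: each number is an electronic reaction energy in the gas phase; right-hand side less left-hand side, taken between the separate, relaxed molecules of the two sides: that is either member's reaction energy; which member has the lower, that is the more negative, reaction energy is said only for differences above 1.0 kcal/mol.

At B3LYP/def2-SVP, -58.8 kcal/mol is computed as the reaction energy of the methyl member, -69.2 kcal/mol as that of the methoxy member: a difference of 10.4 kcal/mol, and the methoxy member lies lower.

The methyl member's reaction energy at B3LYP-D3(BJ)/def2-SVP amounts to -64.1 kcal/mol, the methoxy member's to -74.7 kcal/mol; the two differ by 10.6 kcal/mol, with the methoxy member the lower.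

The difference, the methoxy member's reaction energy less the methyl member's, is what a formal exchange would cost or give: the methoxy member's reaction forwards together with the methyl member's backwards.

The step from B3LYP/def2-SVP to B3LYP-D3(BJ)/def2-SVP changes the reaction energy of the methyl member by -5.3 kcal/mol and that of the methoxy member by -5.5 kcal/mol; that takes the difference from -10.4 kcal/mol to -10.6 kcal/mol: a change of 0.2 kcal/mol.

From 231 reactions of this class 335 pairs were formed and counted: signs aside, the median is 6.0 kcal/mol for a reaction energy's shift and 0.3 kcal/mol for a difference's change, and 0.9 kcal/mol bounds the change in eight pairs out of ten; of 229 pairs with a lower member at B3LYP/def2-SVP, that member is still the lower at B3LYP-D3(BJ)/def2-SVP in 213, the other one in none, and the call is too close in 16; this pair is one of the pairs counted for the class.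

If a further pair from the class is to be judged, take the difference as it stands at B3LYP/def2-SVP and use that value at B3LYP-D3(BJ)/def2-SVP: eight pairs out of ten stay within 0.9 kcal/mol; the ranking is kept in 213 of 229 ranked pairs; for a single reaction energy the median shift is 6.0 kcal/mol: at least twice a difference's 0.3 kcal/mol; the 0.9 kcal/mol reflects how the differences scatter, not how accurate either level is.

This pair: a change of 0.2 kcal/mol in the difference, within the 0.9 kcal/mol that covers eight pairs in ten; and the methoxy member keeps the lower reaction energy from B3LYP/def2-SVP to B3LYP-D3(BJ)/def2-SVP.

How often such an estimate holds was counted on some computed cases of the class; for further cases it may hold less often.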